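`C=C[C:5]#[N+:8][O-:9].COC[C:4]#[N:3]>>C=C[c:5]1[n:8][o:9][c:4](COC)[n:3]1`

`FC(F)(F)[C:5]#[N+:8][O-:9].COC[C:4]#[N:3]>>COC[c:4]1[o:9][n:8][c:5](C(F)(F)F)[n:3]1`

Taken from left to right as drawn, each of the two reactions is a 1,3-dipolar cycloaddition of a nitrile oxide to a cyano group.

One swap separates the two drawings: the vinyl member has a vinyl group on C5, and the trifluoromethyl member has a trifluoromethyl group on that same atom. Left-hand side, both members: two separate molecules. One is the nitrile oxide, with C5 triple-bonded to N8; N8 carries a formal plus charge and is bonded to O9, which carries a formal minus charge. The other molecule holds the cyano group, C4 triple-bonded to N3, with a methoxymethyl group on C4. Right-hand side, both members: one molecule, a five-membered ring running C5, N8, O9, C4, N3 and back to C5, with no formal charges. New on the right are two bonds, C5-N3 and O9-C4. Nothing is gone outright: every pair of atoms bonded on the left is still bonded on the right. C5-N8 and N3-C4, triple on the left, are ring bonds on the right, each drawn as a double bond. Where the swapped group is: directly on C5, an atom whose bonds change, on the left-hand side; on the right-hand side, directly on that same atom, the ring carbon between N8 and N3.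

The same structures, optimised at B3LYP-D3(BJ)/def2-SVP, are used for both kinds of energy, and the harmonic frequencies come from that level; a reaction energy is, for both members, the difference between the separate, relaxed molecules of the two sides, left-hand side subtracted from right-hand side; lower means further towards the negative; at 1.0 kcal/mol or less apart, two reaction energies are too close to call; what is compared throughout is the reaction energy at B3LYP-D3(BJ)/def2-SVP in the gas phase; the conditions behind a free energy are an ideal gas at 1 atm for each molecule, and 298.15 K; two molecules end as one in both reactions: translation and rotation are given up for vibration, a loss of entropy that the free energy counts and the electronic energy does not.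

For the reaction energy in electronic energy the calculation returns -55.6 kcal/mol for the vinyl member and -58.3 kcal/mol for the trifluoromethyl member: a difference of 2.7 kcal/mol, and the trifluoromethyl member lies lower.

Taken in free energy, the reaction energy is -37.8 kcal/mol in the vinyl member's case and -40.2 kcal/mol in the trifluoromethyl member's: a difference of 2.4 kcal/mol, and the trifluoromethyl member lies lower.

The difference, the trifluoromethyl member's reaction energy less the vinyl member's, is itself a reaction energy: that of a formal exchange, the trifluoromethyl member's reaction run forwards and the vinyl member's run backwards.

From electronic energy to free energy, +17.8 kcal/mol is the shift of the vinyl member's reaction energy and +18.1 kcal/mol that of the trifluoromethyl member's; with its sign, the difference is -2.7 kcal/mol before and -2.4 kcal/mol after the change, 0.3 kcal/mol apart.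

For this class the count runs over 60 pairs, which draw on 45 reactions: the median shift of a reaction energy is 17.7 kcal/mol in size, the median change of a difference 0.5 kcal/mol; eight in ten differences change by 1.3 kcal/mol or less; for the 39 pairs that can be ranked in electronic energy, the ranking in free energy is the same in 31, reversed in none and too close to call in 8; the pairs counted for the class include this pair.

For one more pair from the class, estimate the difference in free energy by the one in electronic energy; eight times out of ten the two lie within 1.3 kcal/mol; the lower member stays the lower in 31 of 39 pairs that can be ranked; one reaction energy alone shifts by 17.7 kcal/mol in the median, at least double the 0.5 kcal/mol of a difference; agreement between the two settings is counted; the accuracy of the harmonic treatment is a separate matter.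

Held against that rule, this pair's difference changes by 0.3 kcal/mol, within the rule's 1.3 kcal/mol; the trifluoromethyl member stays the lower member, in electronic energy and in free energy.

How often such an estimate holds was counted on some computed cases of the class; for further cases it may hold less often.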